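The bonds that have to be broken in `c1ccc([C@:8]23[CH:1]=[CH:9][C@H:3]([CH:11]=[CH:7]2)[CH2:6][CH2:4]3)nc1>>c1ccc(-[c:8]2[cH:1][cH:9][cH:3][cH:11][cH:7]2)nc1.[CH2:6]=[CH2:4]` are C8-C4 and C3-C6, and no bond between previously unbonded atoms has to be made. The step drawn here, read from left to right, is a retro-Diels-Alder loss of an alkene from a bicyclooctadiene to an arene. The reactant has two bridgehead carbons, C8 and C3, joined by three bridges of two carbons each: C1-C9 and C11-C7, each drawn as a double bond, and C6-C4, drawn as a single bond. C8 is linked to C1, C7 and C4, and its fourth substituent is a pyridine ring, attached through the ring carbon next to nitrogen. C3 is linked to C9, C11 and C6, and its fourth substituent is hydrogen. C6 and C4 are both methylene carbons, and they leave as ethene, in which C6-C4 rises to a double bond. The six carbons C8, C1, C9, C3, C11 and C7 make up the phenyl ring of the product, a phenylpyridine. In that ring C8-C1, C8-C7, C9-C3 and C3-C11 gain double-bond character, while C1-C9 and C11-C7, drawn double in the reactant, become ring bonds of the arene. No structure was relaxed in a solvent model: each such model acts on the gas-phase geometries as they are; every barrier here is an electronic energy at B3LYP-D3(BJ)/def2-SVP; the zero of every barrier is the reactant at its lowest located minimum. From the gas phase to a conductor-like polarizable continuum model of toluene this step's barrier goes from 25.5 kcal/mol to 25.3 kcal/mol: the change of medium shifts the barrier by -0.2 kcal/mol. Among the steps counted for the class, 158 in all, the shifts centre on a median of -0.4 kcal/mol, with eight of ten inside -0.6 kcal/mol to -0.1 kcal/mol; this step belongs to those counted and lies within that span. Should a further step of the class come up, take 0.4 kcal/mol off its barrier in the gas phase to estimate the one in the conductor-like model of toluene; the margin that goes with the estimate is 0.3 kcal/mol, the span's greatest distance from the median; the margin is as wide as the shift scatters in the class and says nothing of a model's accuracy; the margin of this class is larger than half of its median shift (0.3 kcal/mol against 0.4 kcal/mol): in eight of ten counted steps the barrier shifts the same way, by -0.6 kcal/mol at one end and -0.1 kcal/mol at the other. On the present step 25.5 kcal/mol less 0.4 kcal/mol comes out at 25.1 kcal/mol; computed in the conductor-like model of toluene, the barrier is 25.3 kcal/mol; the two lie 0.2 kcal/mol apart, inside the margin; with nothing taken off the gap would be the same, 0.2 kcal/mol. On the same geometries the more reliable ωB97M-V/def2-TZVP gives this step a gas-phase barrier of 33.0 kcal/mol.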